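What has to happen to the bonds in `[CH3:1][OH:6].C/[N:8]=[CH:4]/c1ccncc1>>[CH2:1]=[O:6].C[NH:8][CH2:4]c1ccncc1`, and what barrier does this step have?

As drawn, from left to right, this step is an uncatalysed transfer of two hydrogens from an alcohol to an imine. Two bonds have to be made, H1-C4 and H6-N8, and two have to be broken, H1-C1 and O6-H6. Two further bonds change their order: C1-O6 rises to a double bond and C4-N8 drops to a single bond.

Take the alcohol, `[CH3:1][OH:6]`, which is methanol. Its carbon, C1, carries three hydrogens, and H1 is one of them. Its oxygen, O6, is joined to C1 by a single bond and carries one hydrogen, H6. The two hydrogens that leave this molecule therefore stand on neighbouring atoms, one on C1 and one on O6.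

Now the imine, `C/[N:8]=[CH:4]/c1ccncc1`, with its double bond between C4 and N8. N8 carries a methyl group. C4 carries one hydrogen and a pyridine ring, attached through the ring carbon opposite the ring nitrogen. As drawn, the methyl group and the pyridine ring stand trans across the double bond. The six-membered ring holds five carbons and one nitrogen, and none of its bonds is on the list of changes. Neither reactant bears a formal charge.

H1 passes from C1 to C4, and H6 passes from O6 to N8. New on the right is the carbon-oxygen double bond of formaldehyde, `[CH2:1]=[O:6]`, where C1 now bears two hydrogens and O6 bears none. The other product is the secondary amine `C[NH:8][CH2:4]c1ccncc1`: C4 now bears two hydrogens, and N8 now bears the former H6.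

Counted from the separated molecules: electronic energies, gas phase, geometries from B3LYP-D3(BJ)/def2-SVP throughout. From B3LYP-D3(BJ)/def2-SVP to ωB97M-V/def2-TZVP this step's barrier goes from 21.0 kcal/mol to 31.5 kcal/mol: by +10.5 kcal/mol. Eight of ten of the 92 steps of its class computed alike show a move between +10.2 kcal/mol and +11.9 kcal/mol, with a median of +10.8 kcal/mol: this step lies inside that span. For a next step of this class computed alike: add the class's median to the barrier at B3LYP-D3(BJ)/def2-SVP and allow for 1.1 kcal/mol: in eight of ten or more of these steps the sum lay that near the barrier at ωB97M-V/def2-TZVP. For this step too the sum came within the allowance: 31.8 kcal/mol, 0.3 kcal/mol from its barrier at ωB97M-V/def2-TZVP; without the median added the miss is 10.5 kcal/mol; this step is itself among the 92 steps counted.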